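`O=[C:4]([CH:9]=[N+:7]=[N-:2])[CH2:3]Cc1ccc(F)cc1>>[N:2]#[N:7].O=[C:4]=[CH:9][CH2:3]Cc1ccc(F)cc1`

`O=[C:4]([CH:9]=[N+:7]=[N-:2])[CH2:3]CF>>[N:2]#[N:7].O=[C:4]=[CH:9][CH2:3]CF`

Read from left to right, both reactions drawn here are of one class: each is a Wolff rearrangement.

What stays the same in both reactions is the reacting core, an alpha-diazo ketone. In the 4-fluorophenyl member and in the fluoro member alike, the carbonyl carbon C4 carries the oxygen, the methylene carbon C3 and the diazo carbon C9, which bears one hydrogen and the nitrogen atoms N7 and N2. Two bonds break and one forms in each reaction: C9-N7 breaks, C3-C4 breaks and C3-C9 forms, so C3 passes from C4 to C9. C4-C9 rises to a double bond, and N7-N2 rises to a triple bond as N7 and N2 leave as dinitrogen. The second product is a ketene, with C4 doubly bonded to the oxygen and to C9, and with C9 carrying the chain through C3. The one change lies in the group on the unlabelled methylene carbon joined to C3. In the 4-fluorophenyl member that carbon bears a benzene ring with a fluorine atom opposite the point of attachment; in the fluoro member it bears a fluorine atom directly. The changed group stands on no reacting atom and next to none: one carbon lies between it and C3.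

A barrier means, for both members, the height above the reactant at its lowest located minimum; the barriers are given in electronic energy, all of them at B3LYP-D3(BJ)/def2-SVP; each structure is the one optimised in the gas phase, with the solvent model added by a single-point calculation; which barrier is the lower is said only for gaps over 1.0 kcal/mol.

The 4-fluorophenyl member's barrier stands at 43.3 kcal/mol and the fluoro member's at 44.6 kcal/mol in the gas phase: the 4-fluorophenyl member has the lower barrier, by 1.3 kcal/mol.

For the 4-fluorophenyl member the barrier in a conductor-like polarizable continuum model of acetonitrile is 42.8 kcal/mol, for the fluoro member it is 43.8 kcal/mol, a gap of 1.0 kcal/mol: too close to call.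

With the change of medium the 4-fluorophenyl member's barrier moves by -0.5 kcal/mol and the fluoro member's by -0.8 kcal/mol; the gap between the two, counted as the fluoro member's barrier less the 4-fluorophenyl member's, changes from +1.3 kcal/mol to +1.0 kcal/mol, by 0.3 kcal/mol.

For the 65 pairs counted in this class, which 69 reactions make up, 0.5 kcal/mol is the median size of a barrier's move and 0.3 kcal/mol that of a gap's; eight of ten gaps move by 0.7 kcal/mol or less; of the 24 pairs with a called gap in the gas phase the order is the same in the conductor-like model of acetonitrile for 19, the other way round for none and too close to call for 5; this pair is among those counted.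

Where a further pair of the class comes in, the gap in the gas phase stands for the gap in the conductor-like model of acetonitrile, give or take 0.7 kcal/mol in eight cases of ten; a single barrier moves further, though by less than twice as much: 0.5 kcal/mol in the median against 0.3 kcal/mol; the 0.7 kcal/mol comes from the spread of the gaps' moves and says nothing of the error of the continuum model.

For this pair the gap's move is 0.3 kcal/mol: within the 0.7 kcal/mol that covers eight cases of ten; the pair's order, called in the gas phase, comes too close to call in the conductor-like model of acetonitrile.

How often such an estimate holds was counted on some computed cases of the class; for further cases it may hold less often.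

B3LYP-D3(BJ)/def2-SVP puts the gas-phase barriers too high: on the same geometries ωB97M-V/def2-TZVP gives 32.9 kcal/mol for the 4-fluorophenyl member and 33.2 kcal/mol for the fluoro member. By those values the two barriers are too close to rank.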